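The step runs as drawn: `C[N+:6]([B-:7](F)(F)[CH2:4][C:2](c1ccco1)=[CH2:5])=[CH2:1]>>C[N:6]([B:7](F)F)[CH2:1][CH2:5][C:2](c1ccco1)=[CH2:4]`. C2 carries a furan ring and has two carbon neighbours: C5, a methylene end joined to C2 by a double bond, and C4, a methylene group bound to boron. B7 holds two fluorines besides C4 and N6. N6 bears a methyl group and a double bond to C1, a second methylene end. In the reactant, N6 carries the formal plus charge and B7 the formal minus charge; the product drawing has neither.

The step drawn here, read from left to right, is a transfer of the allyl group from boron to the imine carbon within the adduct of an allylborane with an imine, over a ring of six, giving an aminoborane.

What has to change? C5-C1 forms and C4-B7 breaks. C2-C4 rises to a double bond, while C5-C2 and N6-C1 each drop to a single bond. The drawings give the two ends and nothing between them, and that leaves a sceptic with several things to establish. Does the path pass through an intermediate?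

The path has a single stage. At the saddle point the reacting atoms form a ring of six, in a boat shape. How long are the two bonds in question there? The optimised structure has C5-C1 at 2.09 Å and C4-B7 at 1.82 Å at the transition state. For scale, the ends of the path have C4-B7 measuring 1.63 Å at the reactant end of the path and C5-C1 measuring 1.54 Å at the product end of the path.

Lengths of two different bonds need a common measure. Bond orders are Wiberg bond orders in the IAO basis and charges are IAO charges, at B3LYP-D3(BJ)/def2-SVP. How far has each bond come, and which has come further? The saddle point has C5-C1 with a bond order of 0.46 at the transition state and C4-B7 with a bond order of 0.61. C5-C1 stands at 46% of its change in bond order, and C4-B7 stands at 29% of its change in bond order. C5-C1 is further along than C4-B7 at the transition state. The two forming and breaking bonds have made 38% of their change in bond order on average at the transition state, with a synchronicity of 0.77 at the transition state.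

What of the remaining bonds of the ring? The same structure holds C2-C4 with a bond order of 1.24 at the transition state, C5-C2 with a bond order of 1.38 and N6-C1 with a bond order of 1.40. The ring also contains B7-N6 with a bond order of 0.86.

Where between reactant and product does the saddle point lie? This is an early transition state.

Two questions remain: how high is the climb, and where does the step end? The level is ωB97M-V/def2-TZVP//B3LYP-D3(BJ)/def2-SVP in the gas phase, the energies are given in electronic energy and a barrier is counted from the minimum at the reactant end of the path, unless something else is named. The calculation gives a 15.4 kcal/mol barrier in electronic energy above the minimum at the reactant end of the path at ωB97M-V/def2-TZVP//B3LYP-D3(BJ)/def2-SVP in the gas phase. For the end of the step, the computed figure is a -22.7 kcal/mol reaction energy in electronic energy between the minima at the two ends of the path at ωB97M-V/def2-TZVP//B3LYP-D3(BJ)/def2-SVP in the gas phase.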